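For the reaction `C[c:10]1[n:3][n:2][cH:5][n:8][n:11]1.O=C/[CH:6]=[CH:1]/C(F)(F)F>>C[C@@:10]12[N:3]=[N:2][C@@H:5]([N:8]=[N:11]1)[C@@H:6](C=O)[C@@H:1]2C(F)(F)F`, at what point of its path does the saddle point lie, and where does that place the step among its like?

The bonds to be made are C10-C1 and C5-C6, both between carbon atoms. No bond breaks outright, and the other bonds among the reacting atoms only change their order.

The azine is `C[c:10]1[n:3][n:2][cH:5][n:8][n:11]1`, a six-membered ring that runs C10, N3, N2, C5, N8, N11 and back to C10. Its four nitrogen atoms stand in two adjacent pairs, N3 beside N2 and N8 beside N11, and its two carbon atoms, C10 and C5, stand opposite each other. C10 carries a methyl group and C5 a hydrogen. The alkene is `O=C/[CH:6]=[CH:1]/C(F)(F)F`: C6 and C1 share the double bond, each carries one hydrogen, C6 bears the formyl group and C1 bears the trifluoromethyl group. The product is `C[C@@:10]12[N:3]=[N:2][C@@H:5]([N:8]=[N:11]1)[C@@H:6](C=O)[C@@H:1]2C(F)(F)F`.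

The step drawn here, read from left to right, is a Diels-Alder reaction of an azine with an alkene.

C10 of the azine bonds to C1 of the alkene, and C5 of the azine bonds to C6. Around the two new bonds the substituents are these: C10 holds the methyl group and its neighbour C1 the trifluoromethyl group, while C5 holds a hydrogen and its neighbour C6 the formyl group. C1-C6 drops to a single bond. In the azine ring, C10-N3, C10-N11, N2-C5 and N8-C5 each drop to a single bond, and N3-N2 and N11-N8 each rise to a double bond. All four nitrogen atoms stay in the product. C10 and C5 end as bridgeheads with four single bonds each, joined by three bridges of two atoms: N3 and N2, N11 and N8, C1 and C6. The carbon-oxygen double bond of the formyl group stays as drawn, and so do the bonds within the methyl and trifluoromethyl groups.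

Counted from the complex of the two partners, the energies are electronic, at B3LYP-D3(BJ)/def2-SVP in the gas phase; how far a bond has come is measured by the share made of its change in Wiberg bond order from end to end of the path.

This step's barrier is 21.3 kcal/mol and its reaction energy -9.7 kcal/mol.

The saddle point in numbers: C10-C1 2.18 Å (bond order 0.37) and C5-C6 2.09 Å (bond order 0.38).

At the saddle point the two forming bonds have come 41% of their way on the mean; its class, 210 steps computed alike, has a median of 42%, with eight of ten from 39% to 44%: this step lies inside that span.

Cut in two at their median reaction energy, -7.0 kcal/mol, these steps part so: the more downhill half has its saddle points at a median of 41%, the other half at 43%: in this class the bonds have come less far at the saddle points of the more downhill steps; this step is of the more downhill half.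

Three classes computed alike, in the order of their median reaction energies, each with that median and with the median of how far the bonds have come at its saddle points: 78 steps of the kind a Diels-Alder reaction with an alkyne as the dienophile: -54.9 kcal/mol, 29%; 53 steps of the kind a [2+2] cycloaddition of a ketene with an alkene to a cyclobutanone: -28.4 kcal/mol, 41%; this step's own class, 210 steps: -7.0 kcal/mol, 42%.

Within 3 points of the median of this step's class: there lie eight of ten or more of its steps, and so much a next step of the class has to allow for; less far the more downhill that next step is. This step's reaction energy is better taken from ωB97M-V/def2-TZVP, which on the same geometries gives -15.7 kcal/mol. At ωB97M-V/def2-TZVP the median reaction energy for this step's class would be about -13 kcal/mol in place of -7.0 kcal/mol.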